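I begin with the drawing: `C1CN(c2c[c:6]c(c(n2)N2CCC(CC2)C)N(C(=O)c2ccc(o2)C#N)C[CH:7]=[CH2:1])CCN1C>>C1N(C(c2oc(cc2)C#N)=O)c2[c:6]([CH2:1][CH:7]1)cc(N1CCN(C)CC1)nc2N1CCC(C)CC1`. C6 is a pyridine ring carbon with an open valence. Its ring neighbour carries the amide nitrogen. That nitrogen bears the allyl group, with C7 as the inner alkene carbon and C1 as the terminal one. The same nitrogen bears the carbonyl of the cyanofuran group. The next ring carbon carries the methylpiperidine group.

As drawn, the step is a closure of a six-membered ring by an aryl radical on an allyl group.

What changes? C1-C6 forms. C1-C7 turns into a single bond. In the product the open valence sits on C7.

Now the forecast, made from the structures alone. The forecaster reasoned that the aryl radical would be very reactive and unstabilised. It should trade an alkene pi bond for a strong sigma bond. The transition state should then be early. The forecaster argued that the short tether would add some cost. The lost rotational freedom should add to the free energy barrier. The forming bond should stay long at the saddle point.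

I turn to the geometry. For the alkene I note a C1-C7 distance of 1.32 Å at the path's start. Now the saddle point. I find C1-C6 measuring 2.35 Å at the transition state and C1-C7 at 1.34 Å at the saddle. The guess of 2.29 Å for C1-C6 turned out 0.06 Å too short. The closed ring has a C1-C6 separation of 1.51 Å at the path's end and C1-C7 at 1.49 Å at the product end of the path.

Next comes the height, and I fix my terms: values are gas-phase free energy (Grimme's treatment of low modes, at 298 K and 1 atm), counted from the path's first minimum. Behind both geometries and energies stands the neural network potential OrbMol v2. I commit to the number for this closure: a barrier of 5.7 kcal/mol. The blind guess of 9.5 kcal/mol for the barrier ended up 3.8 kcal/mol too high. One question remains, the balance of the step, and I find a -37.3 kcal/mol reaction energy between the two end minima. A single starting conformer stands behind the barrier. The potential was fitted to ωB97M-V with def2-TZVPD.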